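Two bonds have to be made in `c1ccc([N+:6](=[CH2:9])[O-:5])cc1.CCO[C:4]#[CH:1]>>CCO[C:4]1=[CH:1][O:5][N:6](c2ccccc2)[CH2:9]1`: C9-C4 and O5-C1. C9-N6 drops to a single bond. C4-C1 is drawn triple on the left and double on the right. N6-O5 is drawn single on both sides.

As drawn, from left to right, this step is a 1,3-dipolar cycloaddition of a nitrone to an alkyne.

Reading the left side atom by atom: N6 carries the phenyl ring, O5 and the methylene carbon C9, with a formal plus charge on N6 and a formal minus charge on O5. In the other partner, C4 bears the ethoxy group and C1 is the terminal carbon with its one hydrogen. Note for later: the oxygen of the ethoxy group is a different atom from O5, and it stays on C4. The labels pair C9 with the ethoxy-bearing carbon and O5 with the terminal carbon, so the new ring runs C4, C1, O5, N6, C9 and back to C4. The drawn product has a five-membered ring with oxygen and nitrogen adjacent, the phenyl ring still on N6, the ethoxy group still on C4, and a ring double bond between C4 and C1. The formal charges on N6 and O5 are gone on the right. The phenyl ring and the ethyl part of the ethoxy group carry no labels, and none of their bonds is drawn as changing.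

Now the path, and the conventions go down here. The setting, unless another is named: electronic energy, B3LYP-D3(BJ)/def2-SVP, the gas phase, with a barrier measured from the complex of the two partners. By bond order is meant the Wiberg bond order in the IAO basis, by charge the IAO charge.

Look at C9-C4 and O5-C1: at 1% of the stretch of the path in which the bonds change, the electronic energy at B3LYP-D3(BJ)/def2-SVP in the gas phase is 7.1 kcal/mol above the complex of the two partners, with C9-C4 at 2.59 Å (bond order 0.07), O5-C1 at 2.56 Å (0.06).

Where does the transition state lie? The transition state is reached at 33% of the stretch of the path in which the bonds change.

How high is the climb to it? The climb comes out as a barrier of 12.5 kcal/mol in electronic energy above the complex of the two partners at B3LYP-D3(BJ)/def2-SVP in the gas phase, and beside it stands a barrier of 15.9 kcal/mol in electronic energy above the complex of the two partners at ωB97M-V/def2-TZVP//B3LYP-D3(BJ)/def2-SVP in the gas phase.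

How far have the two forming bonds come in bond order there? The two forming bonds have made 27% of their change in bond order at the transition state, on average: by that measure (under 40% early, over 60% late) it is early; where it lies on the way, in per cent of the stretch, is another measure. The path runs in one stage.

Back to C9-C4 and O5-C1 once more: at 52% of the stretch of the path in which the bonds change, the electronic energy at B3LYP-D3(BJ)/def2-SVP in the gas phase is 5.8 kcal/mol above the complex of the two partners, with C9-C4 at 1.87 Å (bond order 0.65), O5-C1 at 2.13 Å (0.49).

The path goes on beyond the point at 52% of that stretch: the energy there is still 56.1 kcal/mol above the minimum at the product end of the path. The calculation finds a reaction energy that comes to -50.3 kcal/mol in electronic energy between the minima at the two ends of the path at B3LYP-D3(BJ)/def2-SVP in the gas phase.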